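The forecaster worked from a drawing alone: it saw the two structures, the bonds that change, the level and the medium, and it saw no number from the calculation. The reaction as drawn is `FC(F)[CH2:9][OH:5].C1C[C:2](=[O:7])CCO1>>FC(F)[CH:9]=[O:5].C1C[CH:2]([OH:7])CCO1`. As drawn, from left to right, this step is an uncatalysed transfer of two hydrogens from an alcohol to a carbonyl group. Partner A is `[OH:5][CH2:9]C(F)F`, which bears H9, O5, H5 and C9, and partner B is `[O:7]=[C:2]1CCOCC1`, which bears C2 and O7.

Partner A is a short chain: C9 carries O5, H9, a second hydrogen and the difluoromethyl group, and H5 is bonded to O5. Partner B is a six-membered ring with one oxygen in it, and its ketone carbon C2, double-bonded to O7, has two ring carbons between it and the ring oxygen on either side. Reading across the arrow, H9 goes from C9 to C2 and H5 goes from O5 to O7. H9-C9 and O5-H5 break, and H9-C2 and H5-O7 form. C9-O5 rises to a double bond and C2-O7 drops to a single bond. The products are the aldehyde `O=CC(F)F` and the alcohol `OC1CCOCC1`.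

The forecaster reasoned that the difluoromethyl group would make C9 reluctant to part with H9. It also thought that the two fluorines would penalize the aldehyde. The forecaster concluded that the step should run clearly uphill. That slope should push the transition state toward the product, and the forecaster guessed a late one. With no catalyst the two hydrogens would have to move through an awkward cyclic arrangement, and the forecaster guessed a figure for the barrier from that. It also guessed a length at the transition state for H9-C9 and one for O5-H5, both stretched to suit that late picture.

Now the calculation. The level is ωB97M-V/def2-TZVP//B3LYP-D3(BJ)/def2-SVP in the gas phase, the energies are given in enthalpy and a barrier is counted from the complex of the two partners, unless something else is named. The energy balance of the step comes out as a reaction energy of 16.2 kcal/mol between the minima at the two ends of the path, in enthalpy at ωB97M-V/def2-TZVP//B3LYP-D3(BJ)/def2-SVP in the gas phase.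

Then the climb. Bending each partner into its shape at the transition state costs energy, and the contact between the two pays some of it back. The 57.7 kcal/mol of electronic energy to distort partner A, the 17.3 kcal/mol of electronic energy to distort partner B and the electronic interaction energy of -51.4 kcal/mol between them add up to the barrier of 23.6 kcal/mol in electronic energy above the separated molecules at B3LYP-D3(BJ)/def2-SVP in the gas phase. The calculation then gives a 36.2 kcal/mol barrier above the complex of the two partners, in enthalpy at ωB97M-V/def2-TZVP//B3LYP-D3(BJ)/def2-SVP in the gas phase. The blind forecast of 40.0 kcal/mol for the barrier in enthalpy above the complex of the two partners at ωB97M-V/def2-TZVP//B3LYP-D3(BJ)/def2-SVP in the gas phase lies 3.8 kcal/mol over the calculated value.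

On to the geometry, starting at the carbon that gives up its hydrogen. Here the path opens with an H9-C9 distance of 1.11 Å at the reactant end of the path and passes through an H9-C9 distance of 1.32 Å at the transition state. The forecast of 1.42 Å for H9-C9 is 0.10 Å longer than the calculated value and counts as a hit.

At the oxygen of partner A, the optimised structures have an O5-H5 distance of 0.98 Å at the reactant end of the path and an O5-H5 distance of 1.27 Å at the transition state. The forecast of 1.20 Å for O5-H5 is 0.07 Å shorter than the calculated value and counts as a hit.

On the receiving atoms, the transition state has an H9-C2 distance of 1.36 Å and an H5-O7 distance of 1.13 Å. The finished bonds stand at an H9-C2 distance of 1.11 Å at the product end of the path and an H5-O7 distance of 0.97 Å.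

A look at the orbitals and the charges comes next. Bond orders are Wiberg bond orders in the IAO basis and charges are IAO charges, at B3LYP-D3(BJ)/def2-SVP. Partner A has the HOMO of partner A at -7.9 eV at B3LYP-D3(BJ)/def2-SVP and the LUMO of partner A at 1.4 eV at B3LYP-D3(BJ)/def2-SVP. Partner B has the HOMO of partner B at -6.8 eV at B3LYP-D3(BJ)/def2-SVP and the LUMO of partner B at -0.7 eV at B3LYP-D3(BJ)/def2-SVP. The gap from the HOMO of partner B to the LUMO of partner A at B3LYP-D3(BJ)/def2-SVP, 8.2 eV, is larger than the gap from the HOMO of partner A to the LUMO of partner B at B3LYP-D3(BJ)/def2-SVP, 7.2 eV. At the ketone, the path opens with a charge of 0.40 e on C2 at the reactant end of the path and passes through a charge of 0.28 e on C2 at the transition state. Its oxygen carries a charge of -0.39 e on O7 at the reactant end of the path and then a charge of -0.48 e on O7 at the transition state. Partner A has given up 0.13 e of charge at the transition state, and partner B has taken up 0.13 e of charge at the transition state.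

That leaves the bonds themselves. The bond order of O5-H5 at the transition state, 0.36, is smaller than that of H9-C9, 0.49, and the bond order of H9-C2 at the transition state, 0.43, is smaller than that of H5-O7, 0.51. Between the heavy atoms, the calculation has a bond order of 1.34 for C9-O5 at the transition state and a bond order of 1.26 for C2-O7.

How far has each bond come? H9-C9 has made 48% of its change in bond order, and H9-C2 has made 46% of its change in bond order. On the oxygen side, O5-H5 has made 54% of its change in bond order, and H5-O7 has made 56% of its change in bond order. Along the path O5-H5 and H9-C9 change together, and along the path H5-O7 and H9-C2 change together. The path has a single stage. The four forming and breaking bonds have made 51% of their change in bond order on average at the transition state, with a synchronicity of 0.95 at the transition state. The blind forecast that the transition state would be late does not hold: this is a central transition state.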